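`CC(C)(C)[C:8]([CH:7]=[CH2:6])=[CH2:4].N#C[C:9]#[C:2]C#N>>CC(C)(C)[C:8]1=[CH:7][CH2:6][C:9](C#N)=[C:2](C#N)[CH2:4]1`

`C[C:8]([CH:7]=[CH2:6])=[CH2:4].N#C[C:9]#[C:2]C#N>>C[C:8]1=[CH:7][CH2:6][C:9](C#N)=[C:2](C#N)[CH2:4]1`

Each of the two reactions drawn here, read from left to right, is a Diels-Alder reaction with an alkyne as the dienophile.

The single change between the two structures is the group on C8: the tert-butyl member carries a tert-butyl group on that atom, and the methyl member carries a methyl group. Everything else in the two drawings is alike. In each member the diene is a chain of four carbons, C4, C8, C7 and C6, with a double bond at each end, C8-C4 and C6-C7, and C8 is an inner carbon of this chain. The partner in both reactions is an alkyne whose triply bonded carbons, C9 and C2, each bear a cyano group. Two bonds form, C6-C9 and C4-C2, and no bond breaks. C7-C8 rises to a double bond, C6-C7 and C8-C4 each drop to a single bond, and the triple bond C9-C2 becomes a double bond. The varied group stands on C8, an atom that forms neither new bond; C8 is directly bonded to C4, which gains one. Each product is a six-membered carbon ring running C8, C7, C6, C9, C2, C4. It has cyano groups on C9 and C2, and the varied group stays on C8.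

Electronic energy and the gas phase apply to every barrier here; no lower barrier is named where the two lie within 1.0 kcal/mol; no structure is optimised anew for either level: the geometries are those of B3LYP-D3(BJ)/def2-SVP; for either member a barrier is the height above the separated molecules.

At B3LYP-D3(BJ)/def2-SVP the calculation gives 6.3 kcal/mol for the tert-butyl member and 10.8 kcal/mol for the methyl member; the tert-butyl member's is the lower by 4.5 kcal/mol.

At ωB97M-V/def2-TZVP one finds a barrier of 11.7 kcal/mol for the tert-butyl member and of 15.3 kcal/mol for the methyl member: the two lie 3.6 kcal/mol apart, and the tert-butyl member has the lower barrier.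

Going from B3LYP-D3(BJ)/def2-SVP to ωB97M-V/def2-TZVP, the barrier of the tert-butyl member moves by +5.4 kcal/mol, that of the methyl member by +4.5 kcal/mol; with its sign, as the methyl member's barrier less the tert-butyl member's, the gap reads +4.5 kcal/mol and then +3.6 kcal/mol: a move of 0.9 kcal/mol.

With 67 pairs of 89 reactions of this class counted, 5.5 kcal/mol is the median size of a barrier's move and 0.5 kcal/mol that of a gap's; eight of ten gaps move by 0.9 kcal/mol or less; where the gap is called at B3LYP-D3(BJ)/def2-SVP, in 44 pairs, the order holds at ωB97M-V/def2-TZVP in 39, turns in 1 and is too close to call in 4; this pair is among those counted.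

With a further pair of the class in view, the estimate of the gap at ωB97M-V/def2-TZVP is the gap at B3LYP-D3(BJ)/def2-SVP, to within 0.9 kcal/mol in eight cases of ten; a single barrier is another matter: its median move, 5.5 kcal/mol, is at least twice the gap's, 0.5 kcal/mol; none of these numbers says how accurate either level is.

Here the gap moves by 0.9 kcal/mol, which is within the allowance of 0.9 kcal/mol; the order of the two holds, with the tert-butyl member the lower at B3LYP-D3(BJ)/def2-SVP as at ωB97M-V/def2-TZVP.

How often such an estimate holds was counted on some computed cases of the class; for further cases it may hold less often.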